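`c1c[c:8]([O:1][CH2:9][CH:10]=[CH2:3])[cH:2][c:6](-c2ncco2)c1`

A: C2-C3 has to form and O1-C9 has to break in `c1c[c:8]([O:1][CH2:9][CH:10]=[CH2:3])[cH:2][c:6](-c2ncco2)c1>>C1=C[C:8](=[O:1])[C@H:2]([CH2:3][CH:10]=[CH2:9])[C:6](c2ncco2)=C1`.

B: Read me the two ends.

A: On the left, O1 joins the ring carbon C8 to the allyl chain C9, C10, C3, and the chain ends in a double bond between C10 and C3. C2 is the ring carbon between C8 and C6, and C6 carries the oxazole ring. On the right, C2 holds one hydrogen and the chain through C3, and the double bond of the chain joins C10 and C9.

B: What else changes in the drawing?

A: C8-O1 rises to a double bond, and C9-C10 rises to a double bond. C10-C3 drops to a single bond. C2-C8 drops to a single bond, and C6-C2 drops to a single bond.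

A: The step drawn here, read from left to right, is a Claisen-type [3,3]-sigmatropic rearrangement of an allyl vinyl or allyl aryl ether, sulfide or amine.

B: Then the open questions. How high is the saddle point? From which starting point is that height counted? How far does the answer move from one level to another?

A: We need a convention for the count. Energies are given in electronic energy at ωB97M-V/def2-TZVP//B3LYP-D3(BJ)/def2-SVP in the gas phase and a barrier is counted from the reactant at its lowest located minimum, unless something else is named. The step carries a barrier of 43.1 kcal/mol at ωB97M-V/def2-TZVP//B3LYP-D3(BJ)/def2-SVP in the gas phase, in electronic energy, above the reactant at its lowest located minimum.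

B: This is one molecule. Which starting point stands beside the lowest minimum?

A: The minimum at the reactant end of the path is a starting point of its own. From that point the calculation has a barrier of 43.1 kcal/mol at ωB97M-V/def2-TZVP//B3LYP-D3(BJ)/def2-SVP in the gas phase, in electronic energy, above the minimum at the reactant end of the path.

B: What shape does the saddle point take?

A: The optimised transition state is a boat: six of the seven labelled atoms form a ring, and a bond that changes lies outside it.

B: Keep those geometries and change the method. What does each level give?

A: With the saddle point and the minima on both sides kept as optimised at B3LYP-D3(BJ)/def2-SVP, the barrier in electronic energy above the reactant at its lowest located minimum in the gas phase comes to 36.0 kcal/mol at B3LYP-D3(BJ)/def2-SVP, 38.4 kcal/mol at B3LYP/6-31G(d), 44.3 kcal/mol at ωB97X-D/def2-SVP, 42.7 kcal/mol at ωB97X-D/def2-TZVP and 43.1 kcal/mol at ωB97M-V/def2-TZVP.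

B: And each shift against the level of the geometry?

A: From B3LYP-D3(BJ)/def2-SVP to B3LYP/6-31G(d)//B3LYP-D3(BJ)/def2-SVP the barrier, counted from the reactant at its lowest located minimum, rises by 2.4 kcal/mol; both barriers are in electronic energy in the gas phase. Next, from B3LYP-D3(BJ)/def2-SVP to ωB97X-D/def2-SVP//B3LYP-D3(BJ)/def2-SVP the barrier, counted from the reactant at its lowest located minimum, rises by 8.3 kcal/mol; both barriers are in electronic energy in the gas phase. Then, from B3LYP-D3(BJ)/def2-SVP to ωB97X-D/def2-TZVP//B3LYP-D3(BJ)/def2-SVP the barrier, counted from the reactant at its lowest located minimum, rises by 6.7 kcal/mol; both barriers are in electronic energy in the gas phase.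

B: Where does the step lead?

A: The step shows a reaction energy of 10.4 kcal/mol at B3LYP-D3(BJ)/def2-SVP in the gas phase, in electronic energy, between the minima at the two ends of the path. The step has a reaction energy of 9.8 kcal/mol at ωB97M-V/def2-TZVP//B3LYP-D3(BJ)/def2-SVP in the gas phase, in electronic energy, between the minima at the two ends of the path.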